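What can be read off the drawing of `CS[CH:4]=[C:7]=O.FC(F)(F)c1cccc([CH:9]=[O:6])c1>>CS[C@H:4]1[C:7](=O)[O:6][C@@H:9]1c1cccc(C(F)(F)F)c1` before anything is computed? C4 carries a hydrogen and a methylthio group, and it is doubly bonded to C7, which also holds a doubly bonded oxygen. C9 carries a hydrogen and an aryl ring with a trifluoromethyl group in the meta position, and it is doubly bonded to O6. C4-C9 and C7-O6 form, C4-C7 drops to a single bond, and C9-O6 drops to a single bond. The drawn product holds a four-membered ring. As drawn, from left to right, this step is a [2+2] cycloaddition of a ketene with a carbonyl compound to a beta-lactone.

What could anyone say from this alone? The forecaster reasoned that two pi systems would have to be aligned in an orthogonal approach. The forecaster judged that this approach would be costly with no catalyst present. It reasoned that neither the methylthio group nor the trifluoromethyl group would shift the barrier greatly. The forecaster reasoned that two pi bonds would be traded for two sigma bonds. It expected that exchange to be favourable. It expected the four-membered ring to offset part of the gain. The forecaster concluded that the step should run downhill on balance.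

A sceptic first asks what exactly is being counted. What follows is electronic energy at ωB97M-V/def2-TZVP on geometries from B3LYP-D3(BJ)/def2-SVP in the gas phase wherever nothing else is named, with each barrier counted from the separated molecules. How high, then, is the saddle point? The calculation arrives at a barrier of 20.5 kcal/mol in electronic energy above the separated molecules at ωB97M-V/def2-TZVP//B3LYP-D3(BJ)/def2-SVP in the gas phase. The blind forecast of 32.0 kcal/mol for the barrier in electronic energy above the separated molecules at ωB97M-V/def2-TZVP//B3LYP-D3(BJ)/def2-SVP in the gas phase was 11.5 kcal/mol too high.

Is a bare electronic energy enough to go on? Zero-point energy is the vibrational energy that a molecule keeps even in its lowest state. That term brings a barrier of 21.8 kcal/mol in electronic energy with zero-point energy above the separated molecules at ωB97M-V/def2-TZVP//B3LYP-D3(BJ)/def2-SVP in the gas phase. The next kind of energy brings a barrier of 21.4 kcal/mol in enthalpy above the separated molecules at ωB97M-V/def2-TZVP//B3LYP-D3(BJ)/def2-SVP in the gas phase. What of free energy? The harmonic treatment yields a barrier of 34.1 kcal/mol in free energy (harmonic, 1 atm) above the separated molecules at ωB97M-V/def2-TZVP//B3LYP-D3(BJ)/def2-SVP in the gas phase. The treatment of low modes matters too, and it yields a barrier of 35.6 kcal/mol in free energy (low modes after Grimme, 1 atm) above the separated molecules at ωB97M-V/def2-TZVP//B3LYP-D3(BJ)/def2-SVP in the gas phase. And the standard state? The harmonic count gives a barrier of 32.2 kcal/mol in free energy (harmonic, 1 M) above the separated molecules at ωB97M-V/def2-TZVP//B3LYP-D3(BJ)/def2-SVP in the gas phase. The low-mode count gives a barrier of 33.7 kcal/mol in free energy (low modes after Grimme, 1 M) above the separated molecules at ωB97M-V/def2-TZVP//B3LYP-D3(BJ)/def2-SVP in the gas phase.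

Must the count start from the separated molecules? The two partners can meet in a complex, and that is a second starting point. That zero yields a barrier of 25.1 kcal/mol in electronic energy above the complex of the two partners at ωB97M-V/def2-TZVP//B3LYP-D3(BJ)/def2-SVP in the gas phase. The same zero yields a barrier of 29.2 kcal/mol in free energy (harmonic, 1 M) above the complex of the two partners at ωB97M-V/def2-TZVP//B3LYP-D3(BJ)/def2-SVP in the gas phase.

Where does the step lead? The path has a reaction energy in electronic energy between the minima at the two ends of the path at ωB97M-V/def2-TZVP//B3LYP-D3(BJ)/def2-SVP in the gas phase that comes to -24.8 kcal/mol. The geometry method has a reaction energy in electronic energy between the minima at the two ends of the path at B3LYP-D3(BJ)/def2-SVP in the gas phase that comes to -21.5 kcal/mol. The calculation has a reaction energy in electronic energy between the separate, relaxed molecules of the two sides at ωB97M-V/def2-TZVP//B3LYP-D3(BJ)/def2-SVP in the gas phase that comes to -29.3 kcal/mol. The blind forecast of -21.0 kcal/mol for the reaction energy in electronic energy between the separate, relaxed molecules of the two sides at ωB97M-V/def2-TZVP//B3LYP-D3(BJ)/def2-SVP in the gas phase was 8.3 kcal/mol too high.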